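Ethene and a propargylic amine that also carries an imine nitrogen combine into a single allene: `[CH2:5]=[CH2:3].C=N[CH:2](N)[C:7]#[C:6]C>>C=N[C:2](N)=[C:7]=[C:6](C)[CH2:3][CH3:5]`. How high is the barrier, and how long are C5-H2, C3-C6 and C2-H2 at the transition state? The convention for the answer: barriers are counted from the separate reactants, each as the data set optimised it on its own; unless something else is named they are given in electronic energy, in the gas phase, at B3LYP-D3/TZVP. The saddle point and the energies, at B3LYP-D3/TZVP, come from the RGD1 data set, which assigned the saddle point to this reaction with a trained classifier and reports no path followed from it at a DFT level; ours, on the data set's geometries, are the bond orders and charges, at B3LYP-D3(BJ)/def2-SVP.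

Which bonds change? In the reactant H2 sits on C2, the carbon that bears the amino group and the imine nitrogen and that is the neighbour of the triple bond C6-C7. In the product the former H2 is found on C5, one end of what was ethene, and the other end, C3, is bonded to C6. Between the two pictures C5-H2 forms, C3-C6 forms and C2-H2 breaks. C2-C7 rises to a double bond, C6-C7 drops to a double bond, and C3-C5 drops to a single bond. The product is a cumulated diene across C2, C7 and C6.

What kind of transition state is this? H2, C2, C7, C6, C3 and C5 are the reacting atoms, so they form a ring of six atoms at the saddle point.

How high should the barrier be? The forecaster reasoned that ethene has nothing to activate it and that the alkyne carbon bears only a methyl group, so that the step should be costly by its nature. It reasoned that the two nitrogen groups on C2 would weaken the bond to H2 and would support positive character growing on C2. The forecaster expected the emerging allene to conjugate with the imine, and it concluded that the barrier would be pulled down from that of a bare hydrocarbon case.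

The calculation gives a barrier of 27.2 kcal/mol in electronic energy at B3LYP-D3/TZVP in the gas phase (above the separate reactants, each as the data set optimised it on its own). On the barrier: the blind forecast of 29.0 kcal/mol for the barrier in electronic energy at B3LYP-D3/TZVP in the gas phase (above the separate reactants, each as the data set optimised it on its own) came out 1.8 kcal/mol too high, which counts as a hit.

What lies on the other side? The calculation gives a reaction energy of -34.6 kcal/mol in electronic energy at B3LYP-D3/TZVP in the gas phase (between the molecules of the two sides, each as the data set optimised it on its own). For the way back it gives a reverse barrier of 61.8 kcal/mol in electronic energy at B3LYP-D3/TZVP in the gas phase (above the product as the data set optimised it on its own).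

Where is the hydrogen at the saddle point? The forecaster expected H2 to lie roughly in the middle between its two carbons. It reasoned that the nitrogen groups on C2 would ease the loss of H2, so the breaking bond should be somewhat more stretched than the forming bond is long.

The geometry of the saddle point shows C5-H2 at 1.43 Å and C3-C6 at 2.21 Å and C2-H2 at 1.33 Å at the transition state. On the forming bond to hydrogen: the forecast of 1.38 Å for C5-H2 came out 0.05 Å too short, which counts as a hit. On the breaking one: the forecast of 1.42 Å for C2-H2 came out 0.09 Å too long, which counts as a hit. The guess that the breaking C2-H2 would be longer than the forming C5-H2 did not hold, however.

How far has each bond changed there? To be clear on terms, bond orders are Wiberg bond orders in the IAO basis and charges are IAO charges, at B3LYP-D3(BJ)/def2-SVP on the data set's geometries. The saddle point has a bond order of 0.42 for C5-H2 at the transition state, a bond order of 0.35 for C3-C6 and a bond order of 0.47 for C2-H2. As shares of the whole change: on average the three forming and breaking bonds stand at 42% of their change in bond order. On the position of the saddle point: this is a central transition state.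

Does C2 carry positive charge at the saddle point? The calculation finds C2 with a charge of 0.13 e at the transition state and H2 with a charge of 0.15 e. The two ethene carbons appear as C3 with a charge of -0.27 e and C5 with a charge of -0.35 e.

The answer: a barrier of 27.2 kcal/mol in electronic energy at B3LYP-D3/TZVP in the gas phase (above the separate reactants, each as the data set optimised it on its own); C5-H2 at 1.43 Å and C3-C6 at 2.21 Å and C2-H2 at 1.33 Å at the transition state.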